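Two lines go on the board today: `O=[CH:8][c:3]1o[n:13][cH:5][n:7]1>>O=[C:8]=[C:3]1O[NH:13][CH:5]=[N:7]1` is the first reaction and `C[c:12]1[nH][c:14](N)[cH:1][cH:6]1>>C[C@:12]12N[C@@:14]1(N)[CH:1]=[CH:6]2` is the second reaction. They share no molecule, and everything I say about bonds you can read straight off these two lines.

Take the first reaction. What goes in is `O=[CH:8][c:3]1o[n:13][cH:5][n:7]1`. The molecule is an oxadiazole, a five-membered ring made of two carbons, two nitrogens and one oxygen, and it carries an aldehyde group. Walk round the ring by label. C3 is the carbon that holds the aldehyde, next to it comes the ring oxygen, then N13, then C5 with its own hydrogen, then N7, which leads back to C3. The aldehyde carbon is C8. It has a double bond to its oxygen, a single bond to C3 and a bond to the hydrogen H8. Count the bonds to hydrogen in the whole molecule and you find two, one at C8 and one at C5.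

Which bonds change? H8 leaves the aldehyde carbon and lands on a ring nitrogen: C8-H8 breaks and N13-H8 forms. The remaining four changes are shifts of bond order along the chain of atoms from C8 to N13. C8-C3 rises to a double bond. C3-N7 drops to a single bond, N7-C5 rises to a double bond, and C5-N13 drops to a single bond. And what is new at the end? The product `O=[C:8]=[C:3]1O[NH:13][CH:5]=[N:7]1` has a ketene unit, in which C8 is doubly bonded both to oxygen and to C3, and it has a nitrogen-hydrogen bond at N13. The aldehyde is gone, the ring atoms are the same five, and the ring oxygen keeps both of its neighbours.

Each barrier is counted from the minimum at the reactant end of the path; all stand at ωB97M-V/def2-TZVP on geometries from B3LYP-D3(BJ)/def2-SVP in the gas phase. Temperature 298.15 K; zero-point and thermal terms from a frequency calculation at B3LYP-D3(BJ)/def2-SVP. From electronic energy to free energy, the first reaction's barrier in kcal/mol reads 94.9 (electronic energy), 90.6 (zero-point energy added), 90.4 (enthalpy), 90.9 (free energy, harmonic, 1 atm), 90.9 (free energy, low modes after Grimme, 1 M).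

Now the second reaction. What goes in is `C[c:12]1[nH][c:14](N)[cH:1][cH:6]1`. You are looking at a pyrrole, again a five-membered ring, but with one nitrogen and four carbons. The ring nitrogen bears a hydrogen and is bonded to C12 and to C14. C12 carries a methyl group and C14 carries an amino group. The two remaining ring carbons, C1 next to C14 and C6 next to C12, carry one hydrogen each. Count the bonds to hydrogen again: three in the methyl group, two in the amino group, one on the ring nitrogen, one each at C1 and C6, eight in all.

One bond forms here and nothing breaks. C14-C12 forms, across the ring, between the two carbons that flank the nitrogen. C14-C1 drops to a single bond, C1-C6 rises to a double bond, and C12-C6 drops to a single bond. The product is `C[C@:12]12N[C@@:14]1(N)[CH:1]=[CH:6]2`. The new bond divides the old ring into two small rings that share it: a three-membered ring of two carbons and the nitrogen, and a four-membered ring of carbons alone with one double bond in it. C12 and C14, each with three neighbours at the start, now have four, and both are drawn as stereocentres. The methyl group, the amino group and every hydrogen stay where they were.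

The second reaction's barrier in kcal/mol: electronic energy 95.3; with zero-point energy 92.5; enthalpy 92.2; free energy (harmonic, 1 atm) 93.1; free energy (low modes after Grimme, 1 M) 93.1. From 1 atm to 1 M neither free-energy barrier moves: in each reaction one species becomes one saddle point. Apart from the standard state, the last step moves the first reaction's barrier by 0.0 and the second's by 0.0 kcal/mol: the low modes' treatment after Grimme.

Put the two drawings next to each other. Alike: each starts from a five-membered ring with nitrogen in it, each ring bears a substituent on a carbon next to a ring heteroatom, each keeps all its atoms in one molecule, and in each a run of ring bonds trades single for double. Different: the oxadiazole ring stays a ring of five while the pyrrole ring becomes a bicycle; the oxadiazole has three heteroatoms in the ring and the pyrrole one; one product holds a ketene, the other two small fused rings; and in one case an atom changes its partner, while in the other every atom keeps its old partners and two carbons take on a new one. Sorted by what moves and by how many molecules go in and come out, one or more of the bonds that form or break in the first reaction end at a hydrogen atom, in the second reaction none does; both start from one molecule and end as one.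

For the hydrogen shift and the ring closure, the calculation finds that the two barriers, within 1.0 kcal/mol of each other in electronic energy, lie 2.2 kcal/mol apart in free energy (low modes after Grimme, 1 M), the second reaction's the higher. Computed for the shift that makes the ketene and for the closure that makes the bicycle, zero-point energy shifts the first reaction's barrier by -4.3 and the second reaction's by -2.8 kcal/mol; 1.5 kcal/mol lies between the two steps, and the lower one is the first reaction's. You counted two bonds to hydrogen in the oxadiazole aldehyde and eight in the aminopyrrole, and the first reaction has two modes above 2,500 cm-1 in the reactant and one at the saddle point; the second has eight and eight; in both the first count equals the number of bonds to hydrogen atoms. C8-H8 is the bond to hydrogen that breaks, and of the two zero-point steps the modes above 2,500 cm-1 give -4.2 in the first reaction and -0.8 kcal/mol in the second, 3.4 kcal/mol apart, the lower in the first reaction; all other modes together give -0.1 in the first and -2.0 kcal/mol in the second. For a pair made of a hydrogen shift and a ring closure between carbons, the zero-point step is the lower where a hydrogen is among the atoms whose bonds form or break, as in 79 of 100 pairs of this kind. The modes above 2,500 cm-1 are the stretches of the bonds to hydrogen; in the first reaction the one such bond that breaks has no stretch of that kind at the saddle point: it has become the motion over the barrier, which carries no zero-point energy: so the first reaction's barrier with zero-point energy falls. Now place the aldehyde's hydrogen shift among its relatives: -4.3 kcal/mol is the first reaction's zero-point step; the 624 reactions from one molecule, where a hydrogen goes from carbon to nitrogen, have a median of -3.9, with the first tenth at -4.9 and the last at -3.1 kcal/mol: it lies between the two tenths. The pyrrole's ring closure has relatives too: among the 5,257 reactions from one molecule with no hydrogen among the atoms whose bonds form or break the zero-point step has a median of -1.9 and its first and last tenth at -3.3 and -0.8 kcal/mol: the second reaction's, -2.8 kcal/mol, lies between these two tenths.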